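Five atoms make up the ring in which the bonds change, and the drawn reaction names them: `COC(=O)C[N+:6](=[CH2:1])[O-:3].Brc1ccc([C:8]#[CH:2])cc1>>COC(=O)C[N:6]1[CH2:1][CH:2]=[C:8](c2ccc(Br)cc2)[O:3]1`. The step drawn here, read from left to right, is a 1,3-dipolar cycloaddition of a nitrone to an alkyne.

Take the left side atom by atom, and trust only what the drawing shows. C1 is a methylene carbon, doubly bonded to N6. N6 carries a formal positive charge, and it bears O3 and a side chain: a methylene carbon that holds the ester group. O3 carries a formal negative charge. The partner holds a triple bond between C2 and C8. C2 is the terminal carbon with its one hydrogen, and C8 bears a benzene ring with a bromine opposite the alkyne.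

Now the right side. The new ring runs from N6 to C1, on to C2, C8 and O3, and back to N6. Two bonds form, C1-C2 and O3-C8. C1-N6 drops to a single bond, and C2-C8 is drawn double there, triple on the left. N6 and O3 carry no formal charge on this side. C8 keeps its benzene ring, and the side chain stays on N6.

Distances, energies and barriers lie beyond the drawing and belong to the calculation. For all of them, the level is B3LYP-D3(BJ)/def2-SVP in the gas phase, the energies are given in electronic energy and a barrier is counted from the complex of the two partners, unless something else is named, and the bond orders are of Wiberg's kind, in the IAO basis.

A sceptic starts with the distances. How far apart do C1 and C2 stand, and O3 and C8, at the opening point of the stretch in which the bonds change? 1% of the way along the stretch of the path in which the bonds change, the electronic energy at B3LYP-D3(BJ)/def2-SVP in the gas phase lies 5.8 kcal/mol above the complex of the two partners; C1-C2 measures 2.69 Å (bond order 0.06), O3-C8 measures 2.60 Å (0.05). Along the path the bonds change in one stage.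

Where, then, does the transition state lie on that stretch? The transition state comes at 37% of the stretch of the path in which the bonds change. How high does the barrier come out, at the level of the geometry and at a second level? The calculation finds a barrier that comes to 12.6 kcal/mol above the complex of the two partners, in electronic energy at B3LYP-D3(BJ)/def2-SVP in the gas phase. Beside it stands a barrier that comes to 15.5 kcal/mol above the complex of the two partners, in electronic energy at ωB97M-V/def2-TZVP//B3LYP-D3(BJ)/def2-SVP in the gas phase.

How far have the two forming bonds come at the transition state? The two forming bonds have made 29% of their change in bond order at the transition state, on average: by that measure (under 40% early, over 60% late) it is early; where it lies on the way, in per cent of the stretch, is another measure. And what do C1-C2 and O3-C8 measure at that place? 37% of the way along the stretch of the path in which the bonds change, the electronic energy at B3LYP-D3(BJ)/def2-SVP in the gas phase lies 12.6 kcal/mol above the complex of the two partners; C1-C2 measures 2.16 Å (bond order 0.35), O3-C8 measures 2.27 Å (0.24).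

The point at 37% of that stretch is not the path's end: its energy stands 59.3 kcal/mol above the minimum at the product end of the path. The step comes with a reaction energy of -46.7 kcal/mol between the minima at the two ends of the path, in electronic energy at B3LYP-D3(BJ)/def2-SVP in the gas phase.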